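Trust only the drawing at first: `ClC(Cl)(Cl)[C:1]([O:6][C@H:8](C1CC1)[CH:9]=[CH2:2])=[NH:3]>>ClC(Cl)(Cl)[C:1](=[O:6])[NH:3][CH2:2]/[CH:9]=[CH:8]/C1CC1`. C1 carries the trichloromethyl group and is bound to O6 and, by a double bond, to N3. On the other side of O6, C8 carries a cyclopropyl group and is joined to C9, and C9 is double-bonded to the terminal carbon C2.

The step drawn here, read from left to right, is a [3,3]-sigmatropic rearrangement of an allylic imidate to an amide (the Overman type).

Which bonds must change? N3-C2 forms and O6-C8 breaks. The drawing demands more: C1-O6 rises to a double bond and N3-C1 drops to a single bond, while C8-C9 rises to a double bond and C9-C2 drops to a single bond. In the calculation the reacting atoms form a ring of six atoms at the transition state, a chair.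

What can be claimed before any number is seen? The forecaster reasoned that the trichloromethyl group would stabilise partial negative charge on N3 and O6 and would lower the barrier. It guessed a value for that barrier from the structures alone. The cyclopropyl group on C8 should stabilise positive charge building there. O6-C8 should therefore lengthen before N3-C2 forms to a comparable extent. Both events should still pass through one saddle point with no intermediate. The forecaster judged the transition state central from the large driving force and that lead of the breaking bond.

Each claim needs testing. The setting, unless another is named: electronic energy, B3LYP-D3(BJ)/def2-SVP, the gas phase, with a barrier measured from the minimum at the reactant end of the path. The bond orders are of Wiberg's kind, in the IAO basis.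

How far apart are N3 and C2 on the climb, and how long is O6-C8? 3% of the way along the stretch of the path in which the bonds change, the electronic energy at B3LYP-D3(BJ)/def2-SVP in the gas phase lies 15.0 kcal/mol above the minimum at the reactant end of the path; N3-C2 measures 2.68 Å (bond order 0.03), O6-C8 measures 1.56 Å (0.78).

Where does the saddle point lie? The transition state comes at 40% of the stretch of the path in which the bonds change. On position, the blind forecast that the transition state would be central holds: early or late is judged here by the bond orders: on average the two forming and breaking bonds have come 42% of their way at the transition state (early under 40%, late over 60%), which makes it central; the place on the way, in per cent of the stretch, is a second measure.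

How high is that saddle point? The calculation gives a barrier of 32.0 kcal/mol at ωB97M-V/def2-TZVP//B3LYP-D3(BJ)/def2-SVP in the gas phase, in electronic energy, above the minimum at the reactant end of the path. Beside it stands a barrier of 24.7 kcal/mol at B3LYP-D3(BJ)/def2-SVP in the gas phase, in electronic energy, above the minimum at the reactant end of the path. The blind forecast of 26.0 kcal/mol for the barrier in electronic energy above the minimum at the reactant end of the path at B3LYP-D3(BJ)/def2-SVP in the gas phase was 1.3 kcal/mol too high, which counts as a hit.

Do N3-C2 and O6-C8 change together or one after the other? O6-C8 is half changed at 31% of the stretch of the path in which the bonds change, while N3-C2 is half changed at 61% of that stretch. At the transition state, N3-C2 is less advanced than O6-C8. On the sequence, the blind forecast that O6-C8 would change before N3-C2 along the path holds: along the path O6-C8 changes before N3-C2. The forecast that the path would run in one stage holds: along the path the bonds change in one stage.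

And how do N3-C2 and O6-C8 stand once the saddle point lies behind them? 48% of the way along the stretch of the path in which the bonds change, the electronic energy at B3LYP-D3(BJ)/def2-SVP in the gas phase lies 24.1 kcal/mol above the minimum at the reactant end of the path; N3-C2 measures 2.24 Å (bond order 0.32), O6-C8 measures 2.12 Å (0.24).

From the point at 48% of that stretch the energy has 45.7 kcal/mol yet to fall to the minimum at the product end of the path. The calculation gives a reaction energy of -21.6 kcal/mol at B3LYP-D3(BJ)/def2-SVP in the gas phase, in electronic energy, between the minima at the two ends of the path.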